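`C[Si](C)(C)C[C:9](=O)[O:5]/[CH:1]=[CH:7]\[CH:3]=[N:8]\C>>C[Si](C)(C)C[C:9](=O)[N:8](C)/[CH:3]=[CH:7]\[CH:1]=[O:5]`

`C/[N:8]=[CH:3]/[CH:7]=[CH:1]\[O:5][C:9](=O)c1cccc(Cl)c1>>C[N:8](/[CH:3]=[CH:7]\[CH:1]=[O:5])[C:9](=O)c1cccc(Cl)c1`

As drawn, from left to right, either reaction is a 1,5-shift of an acyl group from oxygen to nitrogen.

Only one thing differs between the (trimethylsilyl)methyl member and the 3-chlorophenyl member: the group on C9. In the (trimethylsilyl)methyl member, C9 is bonded to a methylene carbon, and that carbon carries a silicon with three methyl groups. In the 3-chlorophenyl member, C9 is bonded straight to a benzene ring, with a chlorine meta to that link. Worth remembering: C9 is a reacting atom, so the changed group stands directly on an atom that gains one bond and loses another.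

The rest of the drawing is common to both. Each reactant is an open chain. N8 carries a methyl group and is double-bonded to C3; C3 is single-bonded to C7, C7 double-bonded to C1, C1 single-bonded to O5. O5 carries C9, which also has its carbonyl oxygen. That makes an imine at one end and an enol ester at the other.

N8-C9 forms and O5-C9 breaks. Along the chain, N8-C3 drops to a single bond, C3-C7 rises to a double bond, C7-C1 drops to a single bond, and C1-O5 rises to a double bond.

Each product is an amide: C9 is bonded to N8, which also carries the methyl group and C3. At the far end of the chain, C1 and O5 form an aldehyde.

One set of geometries, from the gas phase, serves both media; which barrier is the lower is said only for gaps over 1.0 kcal/mol; the barriers are given in electronic energy, all of them at B3LYP-D3(BJ)/def2-SVP; a barrier means, for both members, the height above the reactant at its lowest located minimum.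

In the gas phase the calculation gives 13.7 kcal/mol for the (trimethylsilyl)methyl member and 12.1 kcal/mol for the 3-chlorophenyl member: the two lie 1.6 kcal/mol apart, and the 3-chlorophenyl member has the lower barrier.

The (trimethylsilyl)methyl member's barrier stands at 12.6 kcal/mol and the 3-chlorophenyl member's at 9.6 kcal/mol in a conductor-like polarizable continuum model of acetonitrile; between the two lies a gap of 3.0 kcal/mol, the 3-chlorophenyl member being the lower.

Set against the gas phase, the conductor-like model of acetonitrile moves the (trimethylsilyl)methyl member's barrier by -1.1 kcal/mol and the 3-chlorophenyl member's by -2.5 kcal/mol; taken as the 3-chlorophenyl member's barrier less the (trimethylsilyl)methyl member's, the gap is -1.6 kcal/mol in the gas phase and -3.0 kcal/mol in the conductor-like model of acetonitrile, a move of 1.4 kcal/mol.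

Among 151 counted pairs that 137 reactions of the class form, 1.1 kcal/mol is the median size of a barrier's move and 0.7 kcal/mol that of a gap's; eight of ten gaps move by 1.5 kcal/mol or less; of the 92 pairs with a called gap in the gas phase the order is the same in the conductor-like model of acetonitrile for 83, the other way round for none and too close to call for 9; this pair is among those counted.

If a further pair of this class is in question, the gap in the gas phase stands for the gap in the conductor-like model of acetonitrile, give or take 1.5 kcal/mol in eight cases of ten; against a gap's 0.7 kcal/mol, a barrier's own median move is 1.1 kcal/mol: more, but not twice as much; these numbers leave aside how near the continuum model comes to the truth.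

For this pair the gap's move is 1.4 kcal/mol: within the 1.5 kcal/mol that covers eight cases of ten; and the order stands: the lower barrier is the 3-chlorophenyl member's in the gas phase and in the conductor-like model of acetonitrile.

How often such an estimate holds was counted on some computed cases of the class; for further cases it may hold less often.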